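In `CC(=O)/[CH:2]=[CH:5]/[CH:1]=[CH2:8].FC(F)[CH:6]=[O:4]>>CC(=O)[C@@H:2]1[CH:5]=[CH:1][CH2:8][O:4][C@H:6]1C(F)F`, an acetyl group sits on C2, one end of the diene, and the other end, C8, is a methylene end. On the partner, a difluoromethyl group sits on the aldehyde carbon C6, which is double-bonded to O4. The drawing pairs C2 with C6 and C8 with O4: C2-C6 and C8-O4 are the two new bonds, and a six-membered ring closes in the product, with C5 and C1 among its members. C6-O4 drops to a single bond, C2-C5 and C1-C8 each drop to a single bond, and C5-C1 rises to a double bond. As drawn, from left to right, this step is a hetero-Diels-Alder reaction of a diene with a heterodienophile.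

The saddle point and the minima on both sides were optimised at B3LYP-D3(BJ)/def2-SVP; the other levels named here are single points on those geometries. At that saddle point the reacting atoms form a ring of six atoms, and the transition state is exo, with the acetyl carbonyl group s-cis to the C2-C5 double bond. How high is the barrier to this step? What does each single point do to the value from the optimisation level? Unless something else is named, an energy here is an electronic energy at B3LYP-D3(BJ)/def2-SVP in the gas phase and a barrier is counted from the separated molecules.

The change of level comes before the barriers themselves. Going from B3LYP-D3(BJ)/def2-SVP to M06-2X/def2-TZVP//B3LYP-D3(BJ)/def2-SVP, in electronic energy in the gas phase, raises the barrier, counted from the separated molecules, by 6.2 kcal/mol. Turning to the other single point, going from B3LYP-D3(BJ)/def2-SVP to ωB97X-D/def2-SVP//B3LYP-D3(BJ)/def2-SVP, in electronic energy in the gas phase, raises the barrier, counted from the separated molecules, by 3.8 kcal/mol. With these shifts stated, the values themselves remain. With the saddle point and the minima on both sides kept as optimised at B3LYP-D3(BJ)/def2-SVP, the barrier in electronic energy above the separated molecules in the gas phase comes to 13.1 kcal/mol at B3LYP-D3(BJ)/def2-SVP, 19.3 kcal/mol at M06-2X/def2-TZVP and 16.9 kcal/mol at ωB97X-D/def2-SVP.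

What separates the two ends of the step? The calculation assigns it a reaction energy of -28.7 kcal/mol in electronic energy between the separate, relaxed molecules of the two sides at B3LYP-D3(BJ)/def2-SVP in the gas phase. Next comes a reaction energy of -30.4 kcal/mol in electronic energy between the separate, relaxed molecules of the two sides at M06-2X/def2-TZVP//B3LYP-D3(BJ)/def2-SVP in the gas phase. The remaining value is a reaction energy of -34.9 kcal/mol in electronic energy between the separate, relaxed molecules of the two sides at ωB97X-D/def2-SVP//B3LYP-D3(BJ)/def2-SVP in the gas phase.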